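`COC(=O)[C@:8]12[C@H](C)[C@@H](C(F)(F)F)[C@H:5]([CH:9]=[CH:1]1)[O:7][C:2]2=O`

Notes to self on this step. Start with what the drawing gives. C8 is a quaternary carbon: it carries the ester group, the lactone carbonyl carbon C2, the alkene carbon C1 and the ring carbon bearing the methyl group. C5 carries the ring oxygen O7 and the alkene carbon C9, and its other carbon neighbour bears the trifluoromethyl group. C2 is bonded to O7, so C2 and O7 make up a two-atom bridge between C8 and C5. The alkene C1-C9 links the same two carbons by a second bridge, and the two substituted ring carbons make up a third.

The step as drawn: `COC(=O)[C@:8]12[C@H](C)[C@@H](C(F)(F)F)[C@H:5]([CH:9]=[CH:1]1)[O:7][C:2]2=O>>COC(=O)[C:8]1=[CH:1][CH:9]=[CH:5][C@H](C(F)(F)F)[C@H]1C.O=[C:2]=[O:7]`.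

As drawn, from left to right, this step is a retro-Diels-Alder loss of carbon dioxide from the bicyclic adduct of a 2-pyrone and an alkene.

Now read the change off the two sides. Two bonds break as drawn, C8-C2 and C5-O7. C1-C9 drops to a single bond. C8-C1 rises to a double bond, and so does C9-C5. O7-C2 rises to a double bond in the departing carbon dioxide. What stays behind is a six-membered carbon ring holding two conjugated double bonds, with the ester group on one of them.

From the structures one would expect a single transition state and one stage. The forecaster reasoned that C5-O7 would be the weaker bond and should stretch first. It argued that this cleavage would leave C5 allylic through C9 and C1. The forecaster mistakenly thought that the quaternary centre would strengthen C8-C2, which such substitution in fact tends to weaken, and it guessed that this bond would break later. It expected the ester group on C8 to help at the end by conjugating with the new double bond. It reasoned that the trifluoromethyl group near C5 would discourage charge there and, mistakenly, that this would reinforce that sequence; discouraging positive charge at C5 works against breaking C5-O7 first. The forecaster judged that the transition state should sit near the middle of the path. It guessed a figure for the barrier as well.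

For the path, energies are given in electronic energy at B3LYP-D3(BJ)/def2-SVP in the gas phase, unless something else is named, and a barrier is counted from the minimum at the reactant end of the path. Bond orders are Wiberg bond orders in the IAO basis and charges are IAO charges.

Look at C8-C2 and C5-O7: 3% into the stretch of the path in which the bonds change, the electronic energy at B3LYP-D3(BJ)/def2-SVP in the gas phase stands at 7.0 kcal/mol above the minimum at the reactant end of the path; C8-C2 is 1.57 Å long (bond order 0.88), C5-O7 is 1.60 Å long (0.82).

Where does the transition state lie? The transition state lies at 51% of the stretch of the path in which the bonds change. The blind forecast that the transition state would be central holds: judged by how far the bond changes have come at the transition state, 56% on average (under 40% early, over 60% late), the transition state is central; the per cent of the stretch says where it lies on the way, which is another measure.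

Back to C8-C2 and C5-O7 at the next point worth noting: 50% into the stretch of the path in which the bonds change, the electronic energy at B3LYP-D3(BJ)/def2-SVP in the gas phase stands at 31.3 kcal/mol above the minimum at the reactant end of the path; C8-C2 is 1.88 Å long (bond order 0.52), C5-O7 is 2.07 Å long (0.33). At 50% of that stretch the path is not yet at its end: the energy there lies 47.0 kcal/mol above the minimum at the product end of the path. The step has a reaction energy in electronic energy between the minima at the two ends of the path at B3LYP-D3(BJ)/def2-SVP in the gas phase that comes to -15.7 kcal/mol.

How high is the climb? The calculation gives a barrier of 38.7 kcal/mol in electronic energy above the minimum at the reactant end of the path at ωB97M-V/def2-TZVP//B3LYP-D3(BJ)/def2-SVP in the gas phase. Beside it stands a barrier of 31.3 kcal/mol in electronic energy above the minimum at the reactant end of the path at B3LYP-D3(BJ)/def2-SVP in the gas phase. The blind forecast of 31.0 kcal/mol for the barrier in electronic energy above the minimum at the reactant end of the path at B3LYP-D3(BJ)/def2-SVP in the gas phase was 0.3 kcal/mol too low, which counts as a hit.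

Which of C5-O7 and C8-C2 stands further along at the transition state? At the transition state, C5-O7 is further along than C8-C2. On the sequence along the whole path, the blind forecast that C5-O7 would change before C8-C2 along the path has the numbers leaning in its favour: they put C5-O7 ahead, though not by enough on every measure for a firm call. Last, the shape of the change: the forecast that the path would run in one stage holds: along the path the bonds change in one stage.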